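How far can the median barrier of a class stand in for the barrier of one reaction that belongs to it? The addition of acetic acid to acetamidine gives a case on which the question can be put with some precision.

The two reactants are `C[C:2](O)=[O:5]` and `[H]/[N:3]=[C:6](/C)N`. In the acid, C2 carries a methyl group, a hydroxyl group and the doubly bonded O5. In the amidine, C6 carries a methyl group, an amino group and the doubly bonded N3, which bears one hydrogen. The product is `C[C@@:2]1(O)[O:5][C@:6](C)(N)[NH:3]1`, a ring of four atoms in which C2, O5, C6 and N3 are joined in turn. Two bonds form: C2-N3 is a new bond, and O5-C6 is a new bond. C2-O5 drops to a single bond, and C6-N3 drops to a single bond as well. The substituents on C2 and C6 are the same in the product as in the reactants. At the transition state the reacting atoms form a ring of four atoms.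

What does this closure cost? On conventions, energies are given in electronic energy at ωB97M-V/def2-TZVP//B3LYP-D3(BJ)/def2-SVP in the gas phase, unless something else is named, and a barrier is counted from the complex of the two partners. For this reaction the calculation finds a barrier of 41.2 kcal/mol in electronic energy above the complex of the two partners at ωB97M-V/def2-TZVP//B3LYP-D3(BJ)/def2-SVP in the gas phase. The path ends at the ring with a reaction energy of 13.5 kcal/mol in electronic energy between the minima at the two ends of the path at ωB97M-V/def2-TZVP//B3LYP-D3(BJ)/def2-SVP in the gas phase. As to where the saddle point lies on the path, this is a central transition state.

To which set of reactions does the case belong, and what does that set offer before the case itself is treated?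

The members of the class share this much: C2-N3 and O5-C6 form, and C2-O5 and C6-N3 change their bond order, from two reactant molecules, in the RGD1 data set, computed anew at B3LYP-D3(BJ)/def2-SVP. Nothing else is shared by rule. The numbers of the class are counted over the 34 reactions of this class from the RGD1 data set that we have computed anew, each with a path of our own that joins its two ends.

The anchor is a median barrier of the class of 41.6 kcal/mol in electronic energy above the complex of the two partners. Toward the bottom of the distribution stands a 10th-percentile barrier of the class of 26.3 kcal/mol, and the energies of reaction have a median reaction energy of the class of 15.1 kcal/mol in electronic energy. How close does the card come to the present case? Here the class card's estimate of 42.1 kcal/mol for the barrier in electronic energy above the complex of the two partners at ωB97M-V/def2-TZVP//B3LYP-D3(BJ)/def2-SVP in the gas phase, made without this reaction, came out 0.9 kcal/mol too high. How reliable is such an estimate over the whole count? The test yields a mean absolute error of 10.0 kcal/mol for the card's own estimate of the barrier in electronic energy (the median of the other members), each member left out in turn.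

The same question can be put to the geometry of the saddle point. For the carbon-nitrogen contact the spread runs between a 10th-percentile C2-N3 length of 1.54 Å at the transition states of the class and a 90th-percentile C2-N3 length of 2.22 Å. For the carbon-oxygen contact the card records a 10th-percentile O5-C6 length of 1.61 Å. The optimised saddle point of this reaction has 1.62 Å for C2-N3 and 2.15 Å for O5-C6 at the transition state. Against these values, the class card's estimate of 1.98 Å for C2-N3 at the transition state, made without this reaction, came out 0.36 Å too long. For the other contact, the class card's estimate of 1.82 Å for O5-C6 at the transition state, made without this reaction, came out 0.33 Å too short. Which of the two new bonds has come further? For that comparison, bond orders are Wiberg bond orders in the IAO basis, at B3LYP-D3(BJ)/def2-SVP. By this measure, at the transition state, C2-N3 is further along than O5-C6.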